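`[H]/N=C1/C[C@@H:2]2[CH-:4][N@H+:1]12`

The bonds that change lie in a ring of three atoms, N1, C2 and C4, and these same three atoms form the ring of reacting atoms at the saddle point. In the reactant `[H]/N=C1/C[C@@H:2]2[CH-:4][N@H+:1]12` the ammonium nitrogen N1 carries a formal positive charge and is bonded to both C2 and C4, while C4 carries the formal negative charge. In the product `[H]/N=C1/C[CH:2]=[CH:4][NH:1]1` both formal charges are gone. N1-C2 breaks, and C4-C2 rises to a double bond. N1 stays bonded to C4 and to the carbon that bears the imine group, so the bicyclic skeleton opens to one five-membered ring.

The saddle point and the minima on both sides of it were optimised at B3LYP-D3(BJ)/def2-SVP in the gas phase; every other level enters as a single point on those geometries. A convention is needed at this point: unless something else is named, an energy here is an electronic energy at B3LYP-D3(BJ)/def2-SVP in the gas phase, and a barrier is counted from the minimum at the reactant end of the path.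

Two questions are open for this case. How much does the barrier move when the dispersion term is left out? How much does it move when both the functional and the basis set are exchanged?

On the first question, at B3LYP-D3(BJ)/def2-SVP, in electronic energy, the D3(BJ) dispersion term moves the barrier, counted from the minimum at the reactant end of the path, by 0.0 kcal/mol, which counts as about the same. On the second, going from B3LYP-D3(BJ)/def2-SVP to M06-2X/def2-TZVP//B3LYP-D3(BJ)/def2-SVP, in electronic energy in the gas phase, raises the barrier, counted from the minimum at the reactant end of the path, by 2.8 kcal/mol. What is shown concerns these levels and this one saddle point, and nothing beyond them.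

How high, then, is the barrier itself at each level? For the opening of the three-membered ring, on the geometries optimised at B3LYP-D3(BJ)/def2-SVP, the saddle point's and those of the minima on both sides, the barrier in electronic energy above the minimum at the reactant end of the path in the gas phase comes to 8.2 kcal/mol at B3LYP-D3(BJ)/def2-SVP, 8.2 kcal/mol at B3LYP/def2-SVP and 11.1 kcal/mol at M06-2X/def2-TZVP.

There remains the energy between the two minima. The geometry's own level yields a reaction energy in electronic energy between the minima at the two ends of the path at B3LYP-D3(BJ)/def2-SVP in the gas phase that comes to -97.8 kcal/mol. The second level in the series returns a reaction energy in electronic energy between the minima at the two ends of the path at B3LYP/def2-SVP//B3LYP-D3(BJ)/def2-SVP in the gas phase that comes to -97.6 kcal/mol. The third level in the series yields a reaction energy in electronic energy between the minima at the two ends of the path at M06-2X/def2-TZVP//B3LYP-D3(BJ)/def2-SVP in the gas phase that comes to -92.9 kcal/mol.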